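Groups next to the reacting atoms, straight off the drawing: `CC[C:7]#[N+:5][CH2-:6].CO/[CH:4]=[CH:9]/C>>CC[C:7]1=[N:5][CH2:6][C@@H:9](C)[C@@H:4]1OC`. The step drawn here, read from left to right, is a 1,3-dipolar cycloaddition of a nitrile ylide to an alkene. The nitrile ylide carries an ethyl group on C7, and C7 is triple-bonded to N5, the atom with the formal positive charge. C6 is a methylene end with the formal negative charge and nothing on it beyond its two hydrogens. The alkene has a methoxy group on C4 and a methyl group on C9; each of these carbons also bears one hydrogen, and the two groups stand trans across the double bond as drawn. Two bonds form: C7-C4 joins the ethyl-bearing carbon to the methoxy-bearing carbon, and C6-C9 joins the methylene end to the methyl-bearing carbon. C4-C9 drops to a single bond. New in the product is a five-membered ring with one nitrogen, a carbon-nitrogen double bond and no formal charge, and C4 and C9 are now stereocentres. Gas phase, electronic energies, barriers from the separated molecules; the geometries come from B3LYP-D3(BJ)/def2-SVP. This step's barrier reads 11.6 kcal/mol at M06-2X/def2-TZVP and 11.1 kcal/mol at ωB97M-V/def2-TZVP, a move by -0.5 kcal/mol. Computed alike, 250 steps of its class show a median move of -0.2 kcal/mol; the middle eight tenths reach from -0.5 kcal/mol to +0.1 kcal/mol: this step lies at the lower edge of that span. A small median move, -0.2 kcal/mol: the allowance is what to mind; take the barrier at M06-2X/def2-TZVP of a next step computed alike and add the median of its class; the barrier at ωB97M-V/def2-TZVP should lie within 0.3 kcal/mol of that: eight of ten or more of the counted steps lay inside. Before anything is added, this step's two barriers stand 0.5 kcal/mol apart; the sum with the median, 11.4 kcal/mol, is 0.3 kcal/mol off, within the allowance. None of the 250 steps counted is this step.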